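`CC(C)(C)[C@H:2]([CH:7]=[CH2:1])[N+:8](C)(C)[O-:4]`

C1-O4 has to form and C2-N8 has to break, on this drawing: `CC(C)(C)[C@H:2]([CH:7]=[CH2:1])[N+:8](C)(C)[O-:4]>>CC(C)(C)/[CH:2]=[CH:7]\[CH2:1][O:4][N:8](C)C`. The step drawn here, read from left to right, is a [2,3]-Meisenheimer rearrangement of an allylic amine oxide.

Reactant, atom by atom. N8 is the cationic centre of the amine oxide: formal plus charge, two methyl groups, C2, and O4, which carries the formal minus charge. C2 is a stereocentre, with a hydrogen, a tert-butyl group, N8 and the vinyl group. That vinyl group is C7, bearing one hydrogen, doubly bonded to C1, the terminal methylene carbon.

Now the changes. O4 gets a new bond to C1, and C1 ends up as a methylene carbon with O4 and C7 as its heavy neighbours. C1-C7 drops to a single bond. C7-C2 rises to a double bond, drawn Z, with the tert-butyl group on C2 and C1 on C7 on the same side. C2 is no longer a stereocentre in the product. The product is a neutral molecule with no formal charges: N8 has its two methyl groups and O4, and O4 links N8 to C1.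

The structures are the gas-phase ones throughout, and a solvent model is laid on them in single-point calculations; the zero of every barrier is the reactant at its lowest located minimum; all barriers rest on electronic energies from B3LYP-D3(BJ)/def2-SVP. In the gas phase this step's barrier is 16.2 kcal/mol; in a conductor-like polarizable continuum model of acetonitrile it is 19.4 kcal/mol, and the shift is +3.2 kcal/mol. Across the 45 steps counted in this class, eight of ten shifts lie from +2.0 kcal/mol to +5.6 kcal/mol, around a median of +4.3 kcal/mol; this step is one of the counted; it lies within that span. As for a further step of this class, the class's rule gives that step's barrier in the conductor-like model of acetonitrile as the one in the gas phase plus 4.3 kcal/mol; the margin on that is 2.3 kcal/mol, the span's greatest distance from the median; the margin speaks of the shift alone and leaves open whether the continuum model is right; more than half of the median shift is margin here (2.3 kcal/mol of 4.3 kcal/mol): the direction carries to a further step, the size much less so. Carried out on this step, the rule gives 16.2 kcal/mol plus 4.3 kcal/mol, that is 20.5 kcal/mol; computed in the conductor-like model of acetonitrile, the barrier is 19.4 kcal/mol, so that 1.1 kcal/mol lies between the two, inside the margin; had nothing been added, 3.2 kcal/mol would lie between the two. With the geometries unchanged, a better level, ωB97M-V/def2-TZVP, gives this step a gas-phase barrier of 26.8 kcal/mol.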